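`[N-:1]=[N+:2]=[O:5].COC[CH:9]=[C:6](C)C>>COC[C@@H:9]1[O:5][N:2]=[N:1][C:6]1(C)C`

`[N-:1]=[N+:2]=[O:5].C[C:6](C)=[CH:9]C1OCCO1>>C[C:6]1(C)[N:1]=[N:2][O:5][C@@H:9]1C1OCCO1`

As drawn, from left to right, either reaction is a 1,3-dipolar cycloaddition of nitrous oxide to an alkene.

Common to the methoxymethyl member and the 1,3-dioxolan-2-yl member are the nitrous oxide partner and the reacting core of the alkene. Nitrous oxide is an open chain of three atoms, N1, N2 and O5, with a formal negative charge on N1 and a formal positive charge on the central N2. Each alkene has its double bond between C9 and C6; C6 bears two methyl groups, while C9 bears one hydrogen and the group that varies. In both reactions two bonds form, O5-C9 and N1-C6, joining the ends of the chain to the alkene carbons. C9-C6 drops to a single bond, as does O5-N2, and no connection between atoms is lost.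

The one change is the group on C9, an atom that gains a bond. In the methoxymethyl member, a methylene carbon joins C9 to an oxygen that carries a methyl group. In the 1,3-dioxolan-2-yl member, C9 holds a saturated ring of two oxygens and three carbons, attached through the carbon between the two oxygens. Each product is a ring of five atoms, C9, O5, N2, N1 and C6, with a double bond between N1 and N2. C6 keeps its two methyl groups, and C9 keeps its hydrogen and the varied group.

The two barriers have the same kind of zero: the separated molecules; a gap is called only where it is larger than 1.0 kcal/mol; the kind of energy and the medium stay the same throughout: electronic energy, in the gas phase; both levels use one set of geometries, optimised at B3LYP-D3(BJ)/def2-SVP.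

The methoxymethyl member comes to a barrier of 29.7 kcal/mol at B3LYP/def2-SVP, the 1,3-dioxolan-2-yl member to one of 29.6 kcal/mol; at 0.1 kcal/mol apart the two are too close to call.

For the methoxymethyl member the barrier at B3LYP-D3(BJ)/def2-SVP is 23.5 kcal/mol, for the 1,3-dioxolan-2-yl member it is 22.2 kcal/mol: the 1,3-dioxolan-2-yl member has the lower barrier, by 1.3 kcal/mol.

The change from B3LYP/def2-SVP to B3LYP-D3(BJ)/def2-SVP moves the methoxymethyl member's barrier by -6.2 kcal/mol and the 1,3-dioxolan-2-yl member's by -7.4 kcal/mol; the gap between the two, counted as the 1,3-dioxolan-2-yl member's barrier less the methoxymethyl member's, changes from -0.1 kcal/mol to -1.3 kcal/mol, by 1.2 kcal/mol.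

For the 214 pairs counted in this class, which 201 reactions make up, the sizes of the moves have these medians: 5.6 kcal/mol for a barrier, 0.4 kcal/mol for a gap; for eight of ten gaps the move is 0.8 kcal/mol or less; among the 111 pairs with a called gap at B3LYP/def2-SVP the order is the same at B3LYP-D3(BJ)/def2-SVP for 100, the other way round for none and too close to call for 11; the count takes in this pair too.

When a further pair of the class is taken up, what the gap is at B3LYP/def2-SVP serves as the estimate at B3LYP-D3(BJ)/def2-SVP, and eight of ten stay within 0.8 kcal/mol of that; a single barrier is another matter: its median move, 5.6 kcal/mol, is at least twice the gap's, 0.4 kcal/mol; how true either level is lies outside these numbers.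

This pair's gap moves by 1.2 kcal/mol, beyond the allowance of 0.8 kcal/mol; too close to call at B3LYP/def2-SVP, the pair's order is called at B3LYP-D3(BJ)/def2-SVP: the 1,3-dioxolan-2-yl member has the lower barrier.

How often such an estimate holds was counted on some computed cases of the class; for further cases it may hold less often.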